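Question: what happens along the path by which `[CH2:9]=[CH:3]/[CH:4]=[CH:7]/CCC[C:2](=[CH2:6])OC` closes to `CO[C@@]12CCC=C[C@H]1CCC2`, and where on that path does the transition state lie?

Two bonds have to be made, C9-C6 and C7-C2, and no bond is broken outright. C9-C3, C4-C7 and C6-C2, the three double bonds of the reactant, each drop to a single bond, and C3-C4 rises to a double bond.

The reactant is one open chain. C7, C4, C3 and C9 make up a diene with a methylene end at C9. C2 carries the methoxy group and is doubly bonded to the methylene carbon C6. Three methylene groups link C2 to C7, so both reacting units sit in the same molecule. C9 is the end of the diene that bonds to C6, and C7 is the end that bonds to C2. C3 and C4, the inner carbons of the diene, take part in neither new bond, and the one double bond of the product arises between them.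

Reading the product as drawn, there are two rings. The six-membered ring runs through C2, C6, C9, C3, C4 and C7. The five-membered ring holds C2, C7 and the three methylene groups of the chain. The two rings share the new bond C7-C2. C2 ends up as a ring-fusion carbon with the methoxy group and no hydrogen, and C7 as a ring-fusion carbon with one hydrogen. C6 and C9 end up as ring methylene groups. The methoxy group stays on C2, and its bonds are absent from the list of those that change.

Three questions stay open. Where on the path does the transition state lie? How high is it? Do the two new bonds change together or one after the other?

Barriers are counted from the minimum at the reactant end of the path; unless something else is named they are given in electronic energy, in the gas phase, at B3LYP-D3(BJ)/def2-SVP. Charges are IAO charges and bond orders are Wiberg bond orders in the IAO basis.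

Take the position of the saddle point on the way from the open chain to the bicycle. The transition state comes at 44% of the stretch of the path in which the bonds change, and judged by how far the bond changes have come, the transition state is early.

The place to look at there is the pair of gaps between the carbons that are to bond: 44% into the stretch of the path in which the bonds change, the electronic energy at B3LYP-D3(BJ)/def2-SVP in the gas phase stands at 25.3 kcal/mol above the minimum at the reactant end of the path; C9-C6 is 2.12 Å long (bond order 0.47), C7-C2 is 2.30 Å long (0.31).

As for the height of the saddle point, the calculation has a barrier of 25.3 kcal/mol in electronic energy above the minimum at the reactant end of the path at B3LYP-D3(BJ)/def2-SVP in the gas phase. Beside it stands a barrier of 29.8 kcal/mol in electronic energy above the minimum at the reactant end of the path at ωB97M-V/def2-TZVP//B3LYP-D3(BJ)/def2-SVP in the gas phase.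

Next comes the timing of the two new bonds, each taken on its own. C9-C6 is half changed at 45% of the stretch of the path in which the bonds change, and C7-C2 is half changed at 56% of that stretch. Along the path the bonds change in one stage.

What remains is the product end of the path, where the eye goes back to the same two pairs of carbons, now inside the bicycle: 100% into the stretch of the path in which the bonds change, the electronic energy at B3LYP-D3(BJ)/def2-SVP in the gas phase stands at 11.4 kcal/mol below the minimum at the reactant end of the path; C9-C6 is 1.59 Å long (bond order 0.98), C7-C2 is 1.67 Å long (0.88).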